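What happens, bond by bond, when this bicyclic compound gives up dinitrogen, and how high is the barrier it has to cross?

Let us take it slowly and begin with the drawing, where everything we need to reason from already stands. Here is the step: `CC1(C)C[C@@:7]2(C)[N:6]=[N:8][C@@H:1]1[N:3]=[N:5]2>>CC1(C)C[C:7](C)=[N:6][N:8]=[CH:1]1.[N:3]#[N:5]`. Two carbons carry the action, C7 and C1, so look at what sits on them. C7 carries a methyl group, and C1 carries a hydrogen. Next to C7 stands a methylene group, next to C1 stands a carbon with two methyl groups, and those two neighbours are bonded to each other. One link between C7 and C1 is therefore made of carbon alone. The other two links are made of nitrogen. C7 is tied to C1 through N6 and N8, with a double bond between those two nitrogens, and it is tied to C1 a second time through N5 and N3, again with a double bond between the nitrogens. C7 and C1 are thus the two bridgeheads of a bicycle with three bridges of two atoms each.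

As drawn, from left to right, this step is a retro-Diels-Alder loss of dinitrogen from the bicyclic adduct of an azine and an alkene.

Now compare the two sides of the arrow. N3 and N5 leave as dinitrogen, `[N:3]#[N:5]`. Two bonds therefore break, C7-N5 and N3-C1. What stays behind is the six-membered ring `C[C:7]1=[N:6][N:8]=[CH:1]C(C)(C)C1`. In that ring, C7-N6 and C1-N8 have each risen to a double bond, and N8-N6 has dropped to a single bond. In the leaving pair, N5-N3 rises to a triple bond.

What could one say from these structures alone, with no calculation at hand? The forecaster pictured all these changes as one continuous stage with no intermediate. The forecaster thought the driving force would be large, because dinitrogen forms and a conjugated ring appears. It guessed a figure for the barrier from this driving force. Such a strongly exothermic step should have an early transition state. The forecaster judged the two breaking bonds to be unequal. It argued that the methyl group on C7 would stabilise electron deficiency there, while C1 would have only its hydrogen. The forecaster concluded that C7-N5 should stretch ahead of N3-C1.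

Now let us walk along the path. Energies are given in electronic energy at B3LYP-D3(BJ)/def2-SVP in the gas phase, unless something else is named, and a barrier is counted from the minimum at the reactant end of the path. For the bonds, by bond order is meant the Wiberg bond order in the IAO basis. Keep your eye on the two bonds that have to break, C7-N5 and N3-C1. We stop at a point at the foot of the climb. At 1% of the stretch of the path in which the bonds change the electronic energy at B3LYP-D3(BJ)/def2-SVP in the gas phase is 1.5 kcal/mol above the minimum at the reactant end of the path, with C7-N5 at 1.54 Å (bond order 0.90), N3-C1 at 1.51 Å (0.93).

Where does the transition state lie? The transition state lies at 30% of the stretch of the path in which the bonds change. The climb to it comes out as a barrier of 9.8 kcal/mol in electronic energy above the minimum at the reactant end of the path at B3LYP-D3(BJ)/def2-SVP in the gas phase. Beside it stands a barrier of 12.7 kcal/mol in electronic energy above the minimum at the reactant end of the path at ωB97M-V/def2-TZVP//B3LYP-D3(BJ)/def2-SVP in the gas phase. Now the height. The blind forecast of 17.0 kcal/mol for the barrier in electronic energy above the minimum at the reactant end of the path at B3LYP-D3(BJ)/def2-SVP in the gas phase came out 7.2 kcal/mol too high. The blind forecast that the transition state would be early does not hold: judged by how far the bond changes have come, the transition state is central.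

Do the two breaking bonds change together or one after the other? At the transition state, C7-N5 and N3-C1 are about equally far along. Over the whole stretch, C7-N5 reaches half of its change at 33% of the stretch of the path in which the bonds change, and N3-C1 reaches half of its change at 37% of that stretch. On the sequence, the blind forecast that C7-N5 would change before N3-C1 along the path stays open: the calculation does not settle it.

Now cross to the other side of the barrier and look at the same two bonds again, along with the energy. At 77% of the stretch of the path in which the bonds change the electronic energy at B3LYP-D3(BJ)/def2-SVP in the gas phase is 10.2 kcal/mol below the minimum at the reactant end of the path, with C7-N5 at 2.29 Å (bond order 0.10), N3-C1 at 2.25 Å (0.11). The point at 77% of that stretch is not the path's end: its energy stands 25.1 kcal/mol above the minimum at the product end of the path. The step has a reaction energy in electronic energy between the minima at the two ends of the path at B3LYP-D3(BJ)/def2-SVP in the gas phase that comes to -35.3 kcal/mol. The blind forecast that the path would run in one stage holds: the path runs in one stage.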